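Let us put the reaction on the board and read it slowly: `O=c1o[cH:4][cH:6][cH:3][cH:9]1.O=C/[CH:8]=[CH:1]/Cl>>O=C[C@H:8]1[C@@H:9]2C(=O)O[C@@H:4]([CH:6]=[CH:3]2)[C@@H:1]1Cl`. The forecaster reasoned that the ring would have to give up its delocalization once a new ring formed. As drawn, from left to right, this step is a Diels-Alder reaction of a 2-pyrone with an alkene. Partner A is `O=c1[cH:9][cH:3][cH:6][cH:4]o1`, which bears C3, C4, C6 and C9, and partner B is `O=C/[CH:8]=[CH:1]/Cl`, which bears C1 and C8.

We can read the rest off the drawing. In partner A the ring oxygen is bonded to C4 and to the carbonyl carbon, and that carbonyl carbon is bonded to C9. In partner B the aldehyde group stands on C8 and the chlorine stands on C1. Two new bonds form, C9-C8 and C4-C1. C8-C1 drops to a single bond, as do C9-C3 and C6-C4, and C3-C6 rises to a double bond. The product is a bicycle in which the ester group bridges C4 and C9.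

Now let us follow the forecaster through these structures. The forecaster reasoned, mistakenly, that the ring oxygen would make C4 the electron-rich end of the diene and that C9 would be the poorer end; in fact that oxygen donates toward the far end, so C9 is the richer end and C4 the poorer. The forecaster judged that the aldehyde would make the double bond electron-poor and that C1 would be its electrophilic end. From its mistaken view of the diene, it expected the main interaction to pair C4 with C1. It expected C4-C1 to be the shorter forming bond at the transition state and C9-C8 the longer one. It concluded that a transition state with those two distances would be central. The forecaster expected the lost delocalization and the chlorine on C1 to cost energy. It reasoned that the barrier should sit somewhat above that of a simple electron-poor dienophile with an ordinary diene.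

We turn to the calculation and begin with geometry. How long is the bond between C4 and C1 at the saddle point? The optimised structure has C4-C1 at 2.03 Å at the transition state. The forecast of 2.10 Å for C4-C1 is 0.07 Å longer than the calculated value and counts as a hit. And the other new bond? The computed saddle point has C9-C8 at 2.37 Å. The forecast of 2.58 Å for C9-C8 is 0.21 Å longer than the calculated value. For scale, we look across to the finished bicycle, with C4-C1 at 1.54 Å at the product end of the path and C9-C8 at 1.57 Å.

Distances are one way of asking how far the bonds have come, and the electrons give us another. Bond orders are Wiberg bond orders in the IAO basis and charges are IAO charges, at B3LYP-D3(BJ)/def2-SVP. At the saddle point the two new bonds carry a C4-C1 bond order of 0.48 at the transition state and a C9-C8 bond order of 0.30. What are the bonds of the old skeleton doing at that same point? Inside the ring we find a C3-C6 bond order of 1.50, a C9-C3 bond order of 1.37 and a C6-C4 bond order of 1.29. The old double bond of the partner stands with a C8-C1 bond order of 1.35. Next we ask how far each new bond has travelled: C4-C1 stands at 49% of its change in bond order, and C9-C8 stands at 32% of its change in bond order. C4-C1 is further along than C9-C8 at the transition state. On average the two forming bonds stand at 41% of their change in bond order at the transition state. On the look of the transition state, the blind forecast that the transition state would be central holds: the transition state is central. The path has a single stage.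

What remains is energy, so we fix the convention on the board. Unless the sentence names something else, read every energy as electronic energy at ωB97X-D/def2-TZVP on geometries from B3LYP-D3(BJ)/def2-SVP in the gas phase and every barrier as measured from the separated molecules. What separates the two ends of the step? We have a reaction energy that comes to -23.0 kcal/mol in electronic energy between the separate, relaxed molecules of the two sides at ωB97X-D/def2-TZVP//B3LYP-D3(BJ)/def2-SVP in the gas phase. And the frontier orbitals of the two molecules? The gap from the HOMO of partner A to the LUMO of partner B at B3LYP-D3(BJ)/def2-SVP, 4.5 eV, is smaller than the gap from the HOMO of partner B to the LUMO of partner A at B3LYP-D3(BJ)/def2-SVP, 5.4 eV. What price do the two molecules pay to reach the saddle geometry? The electronic distortion energy of partner B at B3LYP-D3(BJ)/def2-SVP in the gas phase, 15.2 kcal/mol, is smaller than that of partner A, 23.5 kcal/mol. Against those costs stands an electronic interaction energy of -23.0 kcal/mol between the two distorted partners at the transition state at B3LYP-D3(BJ)/def2-SVP in the gas phase. The 23.5 kcal/mol of electronic energy to distort partner A, the 15.2 kcal/mol of electronic energy to distort partner B and the electronic interaction energy of -23.0 kcal/mol between them add up to the barrier of 15.7 kcal/mol in electronic energy above the separated molecules at B3LYP-D3(BJ)/def2-SVP in the gas phase. That brings us to the height of the saddle point, a barrier that comes to 23.9 kcal/mol in electronic energy above the separated molecules at ωB97X-D/def2-TZVP//B3LYP-D3(BJ)/def2-SVP in the gas phase. The blind forecast of 22.0 kcal/mol for the barrier in electronic energy above the separated molecules at ωB97X-D/def2-TZVP//B3LYP-D3(BJ)/def2-SVP in the gas phase lies 1.9 kcal/mol under the calculated value and counts as a hit.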